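`FC(F)c1cc[c:7]([N:9]=[N+:5]=[N-:8])[n:4]c1`

An azide group on C7 and the ring nitrogen N4 beside it stand out in the drawing, `FC(F)c1cc[c:7]([N:9]=[N+:5]=[N-:8])[n:4]c1>>FC(F)c1cc[c:7]2[n:9][n:5][n:8][n:4]2c1`. The step drawn here, read from left to right, is an azide-tetrazole ring closure. The reactant is a pyridine with two substituents. C7 is the ring carbon bonded to N4, and it bears the azide chain through N9; the chain runs on to the central N5, drawn with a formal positive charge, and ends at N8, drawn with a formal negative charge. N4 is bonded to C7 and to one ring carbon that carries a hydrogen, and it bears no substituent and no formal charge. The difluoromethyl group sits on the ring carbon across the ring from C7. The one new bond is N4-N8, which joins the end of the chain to the ring nitrogen. C7-N9, drawn single in the azide, gains double-bond character. The product is a bicycle: a new five-membered ring of C7, N9, N5, N8 and N4 is fused to the six-membered ring, the two rings share C7 and N4, and N4 now bears three ring bonds. Gas phase, electronic energies, barriers from the reactant at its lowest located minimum; the geometries come from B3LYP-D3(BJ)/def2-SVP. This step's barrier is 23.5 kcal/mol at M06-2X/def2-TZVP and 19.8 kcal/mol at ωB97M-V/def2-TZVP: it moves by -3.7 kcal/mol. Its class, 430 steps computed alike, has a median of -3.4 kcal/mol for that change, with eight of ten from -3.6 kcal/mol to -2.9 kcal/mol: this step lies under the lower end of that span. Take the barrier at M06-2X/def2-TZVP of a next step computed alike and add the median of its class; the barrier at ωB97M-V/def2-TZVP should lie within 0.5 kcal/mol of that: eight of ten or more of the counted steps lay inside. With no median added, this step's two barriers, 23.5 kcal/mol and 19.8 kcal/mol, are 3.7 kcal/mol apart; counting the median in, the sum is 20.1 kcal/mol, the distance 0.3 kcal/mol: within the allowance; the allowance is the greater distance from the median to an end of the span, so a step past the end nearer the median may still lie within it. This step belongs to the 430 steps counted.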